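The question is what the step `[H]/[N:4]=[C:3](/[C:1](O)=[CH:9]\C)[N:6](C)C>>C[CH:9]([C:1](O)=[C:3]=[NH:4])[N:6](C)C` does to its atoms and what barrier it has in two kinds of calculation. N6-C9 has to form and N6-C3 has to break. The steps of its class are taken from two public data sets and computed anew: those in which the same pattern of bonds between the same elements forms, breaks and changes in order.

The reactant is an open-chain molecule with an amidine and an enol on neighbouring carbons. C3 is the amidine carbon: it bears N6, the nitrogen of a dimethylamino group, and it is double-bonded to N4, which carries one hydrogen. C3 is also singly bonded to C1. C1 is the enol carbon that bears the hydroxyl group, and it is double-bonded to C9. C9 bears one hydrogen and a methyl group. The atoms C3, C1 and C9 make a chain of three carbons, and N6 stands at one end of that chain in the reactant and at the other end in the product. N6 is bonded to C1 in neither structure, and it carries its two methyl groups on both sides of the arrow. C1-C9 drops to a single bond, and C3-C1 rises to a double bond. C3-N4 is drawn double on both sides of the arrow. The step makes and breaks no bond to hydrogen or oxygen, and no second molecule takes part as drawn. At the saddle point, four of the five labelled atoms form a ring, and C3-N4, a bond that changes only in its computed order, lies outside it.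

The product is a ketenimine: C3 now bears only its two double bonds, to C1 and to N4, and C9 is now a saturated carbon with four different substituents, among them the dimethylamino group.

Electronic energies in the gas phase, barriers from the minimum at the reactant end of the path; both levels on geometries from B3LYP-D3(BJ)/def2-SVP. 70.5 kcal/mol at M06-2X/def2-TZVP, 69.6 kcal/mol at ωB97M-V/def2-TZVP: this step's barrier moves by -0.9 kcal/mol between the two. The 181 steps of its class computed alike show -1.5 kcal/mol in the median for that change, eight of ten between -2.2 kcal/mol and -0.9 kcal/mol: this step lies at the upper edge of that span. A next step of this class computed alike: its barrier at M06-2X/def2-TZVP plus the class's median, give or take 0.7 kcal/mol, is what to expect at ωB97M-V/def2-TZVP: it held in eight of ten or more of these steps. On this step itself 70.5 kcal/mol with the median added gives 69.0 kcal/mol, 0.6 kcal/mol from the 69.6 kcal/mol at ωB97M-V/def2-TZVP: within that allowance; without the median added the miss is 0.9 kcal/mol; this step is itself among the 181 steps counted.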